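`C[N:8]1[C:3](=[O:6])[C:5](=[O:7])[C:4](C=O)=[C:9]1C(F)(F)F>>C/[N:8]=[C:9](\C(F)(F)F)[C:4](C=O)=[C:5]=[O:7].[C-:3]#[O+:6]`

`CC(=O)N(C)[C:4]1=[C:9](C(F)(F)F)[N:8](C)[C:3](=[O:6])[C:5]1=O>>CC(=O)N(C)[C:4](/[C:9](C(F)(F)F)=[N:8]/C)=[C:5]=O.[C-:3]#[O+:6]`

One class holds both reactions shown: taken from left to right as drawn, either one is a loss of carbon monoxide from a pyrrole-2,3-dione to an imidoylketene.

The formyl member and the acetyl(methyl)amino member both have one molecule on the left-hand side and two on the right-hand side. The left-hand molecule is a five-membered ring of N8, C3, C5, C4 and C9: C3 bears O6 as a carbonyl oxygen, C5 bears another carbonyl oxygen, and C4 and C9 are joined by a double bond. The right-hand side holds carbon monoxide, made up of C3 and O6, and an open-chain imidoylketene with the atoms N8, C9, C4 and C5 in a row. Two bonds of the ring are gone there: N8-C3 breaks and C3-C5 breaks. N8-C9 rises to a double bond, as does C5-C4, and C4-C9 drops to a single bond, while C3-O6 rises to a triple bond. The one group that is changed stands on C4: a formyl group in the formyl member, an acetyl(methyl)amino group, bound through its nitrogen, in the acetyl(methyl)amino member. On both sides that is an atom whose bonds change. On the left-hand side C4 is the ring carbon between C5 and C9; on the right-hand side it is the carbon between the ketene carbon C5 and the imine carbon C9. Of the two bonds that are gone, C3-C5 ends on C5, next to C4, and N8-C3 ends on N8, further off.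

A difference of 1.0 kcal/mol or less is too close to call; above that, the lower reaction energy is the more negative or less positive one; the same structures, those optimised in the gas phase, are used in both media; for both members the reaction energy is taken between the separate, relaxed molecules of the two sides, right-hand side less left-hand side; what is compared throughout is the electronic reaction energy at B3LYP-D3(BJ)/def2-SVP. The reaction energies in the gas phase are 32.9 kcal/mol (the formyl member) and 39.7 kcal/mol (the acetyl(methyl)amino member): the formyl member is lower in reaction energy by 6.8 kcal/mol. For the reaction energy in a conductor-like polarizable continuum model of toluene the calculation returns 35.3 kcal/mol for the formyl member and 41.3 kcal/mol for the acetyl(methyl)amino member; the two differ by 6.0 kcal/mol, with the formyl member the lower. Subtracting the formyl member's reaction energy from the acetyl(methyl)amino member's gives the energy of a formal exchange: the acetyl(methyl)amino member's reaction forwards, the formyl member's backwards. Putting the conductor-like model of toluene in place of the gas phase shifts the formyl member's reaction energy by +2.4 kcal/mol and the acetyl(methyl)amino member's by +1.6 kcal/mol: the difference goes from +6.8 kcal/mol to +6.0 kcal/mol, a change of 0.8 kcal/mol. For 202 pairs from 139 reactions of the class, one reaction energy shifts by 2.3 kcal/mol and a pair's difference by 0.4 kcal/mol (median sizes); in eight pairs out of ten the difference changes by 0.8 kcal/mol at most; a lower member is named in the gas phase in 150 pairs; in the conductor-like model of toluene that member stays lower in 139, gives way in none, and the call is too close in 11; this pair is part of that count. Looking ahead to the next pair of this class, estimate the difference in the conductor-like model of toluene by the one in the gas phase; eight times out of ten the two lie within 0.8 kcal/mol; the lower member stays the lower in 139 of 150 pairs that can be ranked; for a single reaction energy the median shift is 2.3 kcal/mol, two times the difference's 0.4 kcal/mol or more; the 0.8 kcal/mol reflects how the differences scatter, not how accurate the continuum model is. In this pair the difference changes by 0.8 kcal/mol, within the rule's 0.8 kcal/mol; in the gas phase as in the conductor-like model of toluene, the lower reaction energy belongs to the formyl member.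

How often such an estimate holds was counted on some computed cases of the class; for further cases it may hold less often.

With the geometries unchanged, a better level, ωB97M-V/def2-TZVP, gives gas-phase reaction energies of +22.3 kcal/mol for the formyl member and +30.1 kcal/mol for the acetyl(methyl)amino member.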